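`C1CC1[N+:1](=[CH2:4])[O-:3].COC[C:5]#[C:6]C`

Five atoms, N1, O3, C4, C5 and C6, make up the ring in which the bonds change in the reaction `C1CC1[N+:1](=[CH2:4])[O-:3].COC[C:5]#[C:6]C>>COC[C:5]1=[C:6](C)[O:3][N:1](C2CC2)[CH2:4]1`. Three of them belong to the nitrone: C4 is a methylene end, double-bonded to N1; N1 carries the formal positive charge and a cyclopropyl group; O3, bonded to N1, carries the formal negative charge. The other two are the triply bonded carbons of the alkyne, an open-chain molecule with a different group at each end. C5 bears a methoxymethyl group, attached through its methylene carbon, and C6 bears a methyl group; neither alkyne carbon bears a hydrogen. Two bonds form: C4-C5 joins the methylene end of the nitrone to the alkyne carbon with the methoxymethyl group, and O3-C6 joins the oxygen to the carbon with the methyl group. In the same step, C4-N1 drops to a single bond and C5-C6 goes from a triple to a double bond. The product is a neutral molecule with a new ring of five atoms, in which N1 has lost its formal charge and O3, now uncharged, is bonded to both N1 and C6.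

For this reaction's class there is a card (the numbers of one class's reactions, counted together), made from 57 reactions that we computed ourselves; as drawn, each is a 1,3-dipolar cycloaddition of a nitrone to an alkyne; without exception they pair a nitrone with a disubstituted alkyne. The setting: electronic energy, ωB97M-V/def2-TZVP//B3LYP-D3(BJ)/def2-SVP, the gas phase; a barrier is measured from the separated molecules. From 6.5 kcal/mol to 14.5 kcal/mol run the middle eight tenths of the card's barriers; the median of all is 12.0 kcal/mol. Estimating each member by the median of all the others gives a mean absolute error of 2.3 kcal/mol, and 61% of the members come out within two kcal/mol. This reaction's own estimate, made without it, is 11.9 kcal/mol. The calculation on this reaction itself puts the barrier at 12.0 kcal/mol. This reaction's barrier falls inside the span of eight of ten of the card's barriers. By 0.1 kcal/mol the estimate is too low: a miss smaller than the card's mean error, 2.3 kcal/mol. At the saddle point, in eight of ten of the card's reactions C4-C5 measures between 2.07 Å and 2.28 Å; the card's estimate is 2.20 Å, the calculated length 2.12 Å; in eight of ten of the card's reactions O3-C6 measures between 2.02 Å and 2.32 Å; the card's estimate is 2.12 Å, the calculated length 2.18 Å.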